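`CC(C)(C)[C:1]1=[C:8](C)[CH2:4][S@@:7](=O)[O:9][CH2:2]1>>CC(C)(C)[C:1]([C:8](C)=[CH2:4])=[CH2:2].O=[S:7]=[O:9]`

`COC(=O)[C:1]1=[C:8](C)[CH2:4][S@:7](=O)[O:9][CH2:2]1>>COC(=O)[C:1]([C:8](C)=[CH2:4])=[CH2:2].O=[S:7]=[O:9]`

As drawn, from left to right, either reaction is a retro-hetero-Diels-Alder loss of sulfur dioxide from a sultine to a diene.

The tert-butyl member and the methoxycarbonyl member share a six-membered ring, built from C1, C2, O9, S7, C4 and C8, with a double bond between C1 and C8. In both molecules C8 bears a methyl group, C2 and C4 are methylene carbons, and S7 carries an exocyclic oxygen atom besides its ring bonds to O9 and C4. Two bonds break in each reaction: C4-S7 and C2-O9. Among the remaining ring atoms, C8-C1 drops to a single bond, while C4-C8, C1-C2 and O9-S7 each rise to a double bond. The one group that differs stands on C1: a tert-butyl group in the tert-butyl member and a methoxycarbonyl group in the methoxycarbonyl member. C1 belongs to both C8-C1 and C1-C2, and it is the neighbour of C2, which holds one of the breaking bonds; neither breaking bond runs to C1. The products are sulfur dioxide, made of S7, O9 and the exocyclic oxygen, and a diene with methylene ends C2 and C4, which keeps the methyl group on C8 and the varied group on C1.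

The energies in both media rest on the geometries optimised in the gas phase; the barriers are given in electronic energy, all of them at B3LYP-D3(BJ)/def2-SVP; the zero of both barriers is the reactant at its lowest located minimum; a gap is called only where it is larger than 1.0 kcal/mol.

In the gas phase the calculation gives 20.8 kcal/mol for the tert-butyl member and 18.9 kcal/mol for the methoxycarbonyl member: the two lie 1.9 kcal/mol apart, and the methoxycarbonyl member has the lower barrier.

For the tert-butyl member the barrier in a conductor-like polarizable continuum model of toluene is 20.7 kcal/mol, for the methoxycarbonyl member it is 19.5 kcal/mol; between the two lies a gap of 1.2 kcal/mol, the methoxycarbonyl member being the lower.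

From the gas phase to the conductor-like model of toluene the tert-butyl member's barrier moves by -0.1 kcal/mol and the methoxycarbonyl member's by +0.6 kcal/mol: the gap (the methoxycarbonyl member's barrier less the tert-butyl member's) goes from -1.9 kcal/mol to -1.2 kcal/mol and so moves by 0.7 kcal/mol.

Over 289 counted pairs, made of 249 reactions of this class, barriers move by 0.3 kcal/mol in the median, gaps by 0.2 kcal/mol, each taken without its sign; in eight of ten pairs the gap moves by 0.5 kcal/mol at most; among the 148 pairs with a called gap in the gas phase the order is the same in the conductor-like model of toluene for 138, the other way round for none and too close to call for 10; this pair is one of those counted.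

Turning to a further pair of the class, take the gap in the gas phase as the estimate of the gap in the conductor-like model of toluene, usually to within 0.5 kcal/mol; a single barrier moves further, though by less than twice as much: 0.3 kcal/mol in the median against 0.2 kcal/mol; the 0.5 kcal/mol comes from the spread of the gaps' moves and says nothing of the error of the continuum model.

This pair's gap moves by 0.7 kcal/mol, beyond the allowance of 0.5 kcal/mol; the methoxycarbonyl member has the lower barrier in the gas phase and in the conductor-like model of toluene alike: the order holds.

How often such an estimate holds was counted on some computed cases of the class; for further cases it may hold less often.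

Each member's transition state is the exo one; the endo paths are not compared here.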